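Notes to self. Two bonds to make in `Br[C:5]([CH:1]=[CH2:2])=[CH2:7].C[Si](C)(C)C[CH:6]=[O:3]>>C[Si](C)(C)C[C@@H:6]1[CH2:2][CH:1]=[C:5](Br)[CH2:7][O:3]1`: C2-C6 forms, and C7-O3 forms. Nothing else is gained outright, but the drawn bonds in between have to reshuffle. C1-C5 rises to a double bond. C2-C1 drops to a single bond. C5-C7 drops to a single bond. C6-O3 drops to a single bond.

The step drawn here, read from left to right, is a hetero-Diels-Alder reaction of a diene with a heterodienophile.

Reading the partners: in the diene `[CH2:2]=[CH:1][C:5](=[CH2:7])Br`, C2 and C7 are the two methylene ends, and C5 carries the bromine. In the heterodienophile `C[Si](C)(C)C[CH:6]=[O:3]`, C6 and O3 are the carbon and oxygen of the aldehyde group, and C6 carries the methylene that bears the trimethylsilyl group. No atom leaves. The bromine stays on C5, and the silicon side chain stays on C6. The product `C[Si](C)(C)C[C@@H:6]1[CH2:2][CH:1]=[C:5](Br)[CH2:7][O:3]1` has a six-membered ring made of C6, C2, C1, C5, C7 and O3, with O3 as its one ring oxygen.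

The saddle point and the minima on both sides were optimised at B3LYP-D3(BJ)/def2-SVP, and every other level here is a single point on those structures. At the saddle point the reacting atoms form a ring of six atoms, and the shape is exo.

Open questions for later me: how high is the barrier at the geometry's own level, what do the other levels give on the same structures, and how far does each one stand from the geometry's own number?

Convention from here on: the setting, unless another is named: electronic energy, B3LYP-D3(BJ)/def2-SVP, the gas phase, with a barrier measured from the separated molecules.

The calculation at the geometry's own level arrives at a 24.3 kcal/mol barrier in electronic energy above the separated molecules at B3LYP-D3(BJ)/def2-SVP in the gas phase. The single point that keeps the basis set and leaves out the dispersion term carries a 31.5 kcal/mol barrier in electronic energy above the separated molecules at B3LYP/def2-SVP//B3LYP-D3(BJ)/def2-SVP in the gas phase. The second single point, with another functional and another basis set, carries a 30.2 kcal/mol barrier in electronic energy above the separated molecules at ωB97M-V/def2-TZVP//B3LYP-D3(BJ)/def2-SVP in the gas phase.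

Now the two ends of the step, in the same order of levels. The geometry's own level has a reaction energy that comes to -26.2 kcal/mol in electronic energy between the separate, relaxed molecules of the two sides at B3LYP-D3(BJ)/def2-SVP in the gas phase. The first single point has a reaction energy that comes to -19.7 kcal/mol in electronic energy between the separate, relaxed molecules of the two sides at B3LYP/def2-SVP//B3LYP-D3(BJ)/def2-SVP in the gas phase. The second single point has a reaction energy that comes to -26.0 kcal/mol in electronic energy between the separate, relaxed molecules of the two sides at ωB97M-V/def2-TZVP//B3LYP-D3(BJ)/def2-SVP in the gas phase.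

Next the shifts in the barrier, kept in that order. For the dispersion term on its own, at B3LYP-D3(BJ)/def2-SVP, in electronic energy, the D3(BJ) dispersion term lowers the barrier, counted from the separated molecules, by 7.2 kcal/mol. And for the second single point, set against B3LYP-D3(BJ)/def2-SVP, ωB97M-V/def2-TZVP//B3LYP-D3(BJ)/def2-SVP raises the barrier, counted from the separated molecules, by 5.9 kcal/mol; both barriers are in electronic energy in the gas phase.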